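The groups at the reacting atoms can be read straight off the drawing: `c1ccc([C@:4]23[CH:2]=[CH:8][C@H:11]([CH:9]=[CH:10]2)[CH2:1][CH2:5]3)nc1>>c1ccc(-[c:4]2[cH:2][cH:8][cH:11][cH:9][cH:10]2)nc1.[CH2:1]=[CH2:5]`. As drawn, from left to right, this step is a retro-Diels-Alder loss of an alkene from a bicyclooctadiene to an arene.

The reactant is a cage of eight carbons with a pyridine ring attached at one corner. Two bridgehead carbons, C4 and C11, are linked by three two-carbon bridges. In one bridge, C2 and C8 share a double bond, with C2 on C4 and C8 on C11. In the second, C10 and C9 share a double bond, with C10 on C4 and C9 on C11. The third bridge is saturated: C5 sits on C4, C1 sits on C11, and each of these two carbons is a methylene group. C4 carries no hydrogen. Its fourth bond goes to the pyridine ring, at the ring carbon next to the nitrogen. C11 carries one hydrogen, and C2, C8, C9 and C10 carry one hydrogen each. The six carbons C4, C2, C8, C11, C9 and C10 form a ring in the reactant, a cyclohexadiene spanned by the saturated bridge.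

Two bonds break, one at each end of that bridge: C4-C5 is lost at the bridgehead with the pyridine ring, and C11-C1 is lost at the bridgehead with the hydrogen. C1-C5 rises to a double bond. C4-C2, C4-C10, C8-C11 and C11-C9 gain double-bond character. C2-C8 and C9-C10 are drawn double in the reactant and are ring bonds of the arene in the product. The bond from C4 to the pyridine ring is absent from the bonds that change, and every hydrogen stays on its carbon.

What is new is a benzene ring that bears the pyridine ring on C4 and a hydrogen on C11, and a free ethylene molecule made of C1 and C5.

In this class one molecule passes through the saddle point; level, geometries and harmonic frequencies: B3LYP-D3(BJ)/def2-SVP; an ideal gas, 298.15 K, 1 atm; barriers count from the reactant at its lowest located minimum. Added here are the changes in zero-point energy and thermal enthalpy and the entropy term, which is minus the temperature times the change in entropy. 25.5 kcal/mol in electronic energy, 22.7 kcal/mol in free energy: a correction of -2.8 kcal/mol. By itself the entropy term is -0.6 kcal/mol: on one molecule's way to the saddle point, translation and nearly all rotation stay as they were. Four in five of 113 counted reactions of the class show a correction from -3.4 kcal/mol to -2.7 kcal/mol, median -3.0 kcal/mol; here it lies inside that range. For a further reaction of the class: its electronic barrier less 3.0 kcal/mol, margin 0.4 kcal/mol: enough in at least four of five counted reactions. What the median correction gives here, 22.5 kcal/mol, misses the computed 22.7 kcal/mol by 0.2 kcal/mol: inside the margin. This step's electronic barrier is better taken from ωB97M-V/def2-TZVP, which on the same geometries gives 33.0 kcal/mol.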